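Across `COC(=O)C[C:9]1=[CH:2][CH:1]=[CH:6][C@:7]1(C)[CH:3]=O>>COC(=O)C[C:9]1=[C:7](C)[C@@H:6]([CH:3]=O)[CH:1]=[CH:2]1`, C3-C6 forms and C3-C7 breaks. The step drawn here, read from left to right, is a [1,5]-sigmatropic shift of an acyl group around a cyclopentadiene ring.

The reactant, `COC(=O)C[C:9]1=[CH:2][CH:1]=[CH:6][C@:7]1(C)[CH:3]=O`, is built on a ring of five carbons: C9, C2, C1, C6 and C7. This ring holds two double bonds, C2-C9 and C6-C1, joined through the single bond C1-C2, and C7 is its one saturated carbon. C7 is a quaternary stereocentre as drawn. Outside the ring it carries a methyl group and a formyl group, whose carbon is C3, bearing one hydrogen and a doubly bonded oxygen. C9 carries a methylene carbon, and this carbon leads on to a methyl ester group. C2, C1 and C6 each bear one hydrogen, in the reactant and in the product alike. C6 and C7 are neighbours in the ring, and C3 passes from the one to the other with its hydrogen and oxygen.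

The double bonds of the ring change places in the same step. C6-C1 drops to a single bond, and C2-C9 drops to a single bond. C1-C2 rises to a double bond, and C7-C9 rises to a double bond.

The product, `COC(=O)C[C:9]1=[C:7](C)[C@@H:6]([CH:3]=O)[CH:1]=[CH:2]1`, has C6 as the saturated ring carbon, a stereocentre as drawn that bears a hydrogen and the formyl group. C7 now bears the methyl group alone and is a doubly bonded ring carbon.

Both barriers are electronic energies in the gas phase, counted from the reactant at its lowest located minimum, on geometries from B3LYP-D3(BJ)/def2-SVP. +0.5 kcal/mol: by so much this step's barrier moves from B3LYP-D3(BJ)/def2-SVP, 14.6 kcal/mol, to ωB97M-V/def2-TZVP, 15.1 kcal/mol. Among the 60 steps of its class computed alike the median move is +2.2 kcal/mol; between 0.0 kcal/mol and +3.2 kcal/mol lie eight of ten: this step lies inside that span. For a next step of this class computed alike: add the class's median to the barrier at B3LYP-D3(BJ)/def2-SVP and allow for 2.2 kcal/mol: so near the sum came to the barrier at ωB97M-V/def2-TZVP in eight of ten or more of these steps. Tried on this step: 16.8 kcal/mol expected, 15.1 kcal/mol found at ωB97M-V/def2-TZVP: off by 1.7 kcal/mol, inside the allowance.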